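Start with the groups on the reacting atoms, which you can read straight off `[CH:9]#[N+:4][CH2-:7].CO/[CH:1]=[CH:5]/C#N>>CO[C@H:1]1[CH2:7][N:4]=[CH:9][C@@H:5]1C#N`. The step drawn here, read from left to right, is a 1,3-dipolar cycloaddition of a nitrile ylide to an alkene. What do you find on the alkene? C1 carries a methoxy group and one hydrogen, C5 carries a cyano group and one hydrogen, and a double bond joins the two. And on the ylide? One end is C9, a carbon with one hydrogen, triple-bonded to N4; the other is C7, a methylene end with the formal negative charge, and N4 between them has the formal positive charge. Which bonds are new? Two form: C9-C5 and C7-C1. C5-C1 drops to a single bond, and the triple bond from N4 to C9 stands as a double bond in the product. That product is a neutral five-membered ring holding all five of these atoms. Every barrier is taken from the separated molecules; every structure stays as optimised in the gas phase; a solvent model changes the energy alone; the barriers told here are electronic energies, all at B3LYP-D3(BJ)/def2-SVP. This step has a barrier of 7.4 kcal/mol in the gas phase and one of 8.2 kcal/mol in a conductor-like polarizable continuum model of toluene, a shift of +0.8 kcal/mol with the change of medium. Across the 166 steps counted in this class, the barrier shifts by a median of +1.0 kcal/mol, in eight of ten steps by +0.5 kcal/mol to +1.5 kcal/mol; this step is one of the counted; it lies within that span. If a further step of this class is in question, the barrier in the conductor-like model of toluene is estimated as the one in the gas phase plus 1.0 kcal/mol; the margin on that is 0.5 kcal/mol, the span's greatest distance from the median; the margin takes up the spread of the shift: how near a continuum model comes to a real solvent is another matter. For the step at hand, 7.4 kcal/mol plus 1.0 kcal/mol gives 8.4 kcal/mol; the calculation in the conductor-like model of toluene gives 8.2 kcal/mol; the two lie 0.2 kcal/mol apart, inside the margin; without the 1.0 kcal/mol of the rule the gap is 0.8 kcal/mol.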